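`C[C@@H]1[C@@H](C=O)[C@H:1]2[CH:2]=[CH:9][C@@H:8]1[N:3]=[N:4]2`

Before any barrier is trusted, what do the structures themselves show? C1 and C8 are the two bridgehead carbons of the bicycle. C1 carries N4 and C8 carries N3, and N3 and N4 are joined by a double bond. A second bridge runs from C1 through C2 and C9 to C8, with a double bond between C2 and C9. The third bridge consists of two saturated carbons: the one next to C1 bears a formyl group, and the one next to C8 bears a methyl group. Each of these groups therefore stands one bond away from a bridgehead, and neither stands on a bond that breaks.

The reaction as drawn is `C[C@@H]1[C@@H](C=O)[C@H:1]2[CH:2]=[CH:9][C@@H:8]1[N:3]=[N:4]2>>C[C@@H]1[C@@H](C=O)[CH:1]=[CH:2][CH:9]=[CH:8]1.[N:3]#[N:4]`. Two bonds break, C8-N3 and N4-C1, and the two nitrogens leave as one molecule, with N3-N4 rising to a triple bond. In the six-membered ring left behind, C1-C2 and C8-C9 each rise to a double bond and C2-C9 drops to a single bond. The step drawn here, read from left to right, is a retro-Diels-Alder loss of dinitrogen from the bicyclic adduct of an azine and an alkene.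

What has to be known next? How high is the saddle point between these two sides, and how much of that height depends on the level used to evaluate it? The saddle point and the minima on both sides were optimised at B3LYP-D3(BJ)/def2-SVP, and each other level here is a single point on those geometries. Read every energy as electronic energy at B3LYP-D3(BJ)/def2-SVP in the gas phase unless the sentence names something else, and every barrier as measured from the reactant at its lowest located minimum.

A difference between levels is the thing to test, so the shifts come ahead of the barriers. Two of the levels share one functional and differ in basis set. What does the step to the first of them do? Going from B3LYP-D3(BJ)/def2-SVP to B3LYP/6-31G(d)//B3LYP-D3(BJ)/def2-SVP, in electronic energy in the gas phase, moves the barrier, counted from the reactant at its lowest located minimum, by 0.7 kcal/mol, which counts as about the same. And the step to the second basis set? Going from B3LYP-D3(BJ)/def2-SVP to B3LYP/def2-SVP//B3LYP-D3(BJ)/def2-SVP, in electronic energy in the gas phase, moves the barrier, counted from the reactant at its lowest located minimum, by 0.3 kcal/mol, which counts as about the same.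

Two levels remain, each with a functional of its own. What happens when both the functional and the basis set are exchanged? Going from B3LYP-D3(BJ)/def2-SVP to M06-2X/def2-TZVP//B3LYP-D3(BJ)/def2-SVP, in electronic energy in the gas phase, raises the barrier, counted from the reactant at its lowest located minimum, by 2.4 kcal/mol. And when the basis set stays and another functional comes in? Going from B3LYP-D3(BJ)/def2-SVP to PBE0-D3(BJ)/def2-SVP//B3LYP-D3(BJ)/def2-SVP, in electronic energy in the gas phase, raises the barrier, counted from the reactant at its lowest located minimum, by 3.5 kcal/mol.

A shift is only a difference, and the heights themselves are still to be stated. The reference is a 6.4 kcal/mol barrier above the reactant at its lowest located minimum, in electronic energy at B3LYP-D3(BJ)/def2-SVP in the gas phase. The levels then come in the same order, beginning with a 5.7 kcal/mol barrier above the reactant at its lowest located minimum, in electronic energy at B3LYP/6-31G(d)//B3LYP-D3(BJ)/def2-SVP in the gas phase. The second basis set gives a 6.1 kcal/mol barrier above the reactant at its lowest located minimum, in electronic energy at B3LYP/def2-SVP//B3LYP-D3(BJ)/def2-SVP in the gas phase. Next stands an 8.8 kcal/mol barrier above the reactant at its lowest located minimum, in electronic energy at M06-2X/def2-TZVP//B3LYP-D3(BJ)/def2-SVP in the gas phase. The remaining level gives a 9.9 kcal/mol barrier above the reactant at its lowest located minimum, in electronic energy at PBE0-D3(BJ)/def2-SVP//B3LYP-D3(BJ)/def2-SVP in the gas phase.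

The other end of the path deserves the same questioning: what energy separates the two sides of the reaction, and how does that number read from level to level? The reference here is a -34.5 kcal/mol reaction energy between the separate, relaxed molecules of the two sides, in electronic energy at B3LYP-D3(BJ)/def2-SVP in the gas phase. The pair sharing one functional gives a -37.9 kcal/mol reaction energy between the separate, relaxed molecules of the two sides, in electronic energy at B3LYP/6-31G(d)//B3LYP-D3(BJ)/def2-SVP in the gas phase and a -39.6 kcal/mol reaction energy between the separate, relaxed molecules of the two sides, in electronic energy at B3LYP/def2-SVP//B3LYP-D3(BJ)/def2-SVP in the gas phase. Next stands a -39.8 kcal/mol reaction energy between the separate, relaxed molecules of the two sides, in electronic energy at M06-2X/def2-TZVP//B3LYP-D3(BJ)/def2-SVP in the gas phase. The remaining level gives a -26.3 kcal/mol reaction energy between the separate, relaxed molecules of the two sides, in electronic energy at PBE0-D3(BJ)/def2-SVP//B3LYP-D3(BJ)/def2-SVP in the gas phase.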